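Notes to self on the acyl swap `C[CH:8]=O.[H]/N=[C:7](\N)[CH:2]=O>>[H]/N=[C:7](\N)[C:8](C)=O.O=[CH2:2]`. Start with what is drawn. In acetaldehyde, `C[CH:8]=O`, C8 is a carbonyl carbon that carries a methyl group, the oxygen and the hydrogen H8. In the other molecule, `[H]/N=[C:7](\N)[CH:2]=O`, C7 is the amidine carbon: it has a double bond to an imine nitrogen, a single bond to an amino group, and a single bond to the formyl carbon C2. C2 in turn has its own oxygen and one hydrogen.

Now the bonds. C8-H8 breaks and C7-C2 breaks. H8-C2 forms and C8-C7 forms. The products are the acetyl amidine `[H]/N=[C:7](\N)[C:8](C)=O` and formaldehyde `[CH2:2]=O`. The four reacting atoms C8, H8, C2 and C7 make a ring of four atoms at the transition state.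

What would one expect from the structures alone? The forecaster pictured a single exchange of two sigma bonds for two others through that ring, and it reasoned that nothing here would run as an addition with a later elimination. The forecaster argued that the moving hydrogen would have poor overlap between two carbons, and that the carbon-carbon exchange could not be well aligned with the hydrogen transfer. In the forecaster's view the substituents should give scant relief. It thought that C7 would offer no push toward C8, since the amino lone pair was thought to be tied up with the imine nitrogen. The forecaster judged the methyl group a weak helper, and it thought that only the formyl oxygen could help by taking up charge as the hydrogen arrives. A very costly climb was therefore expected. On the sequence, the forecaster reasoned that the hydrogen should move off C8 toward C2 at the outset, so that the break of C8-H8 would come before the closure of C8-C7. The forecaster assumed that making and breaking would be roughly balanced, so the saddle point was expected midway. With one transition state and no extra feature, the path was expected to run in a single stage.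

Conventions for everything below: energies are given in electronic energy at B3LYP-D3(BJ)/def2-SVP in the gas phase, unless something else is named, and a barrier is counted from the complex of the two partners. Also, charges are IAO charges and bond orders are Wiberg bond orders in the IAO basis.

Where do the four atoms stand at the reactant end of the stretch? Look at the two old bonds against the two contacts across the ring: 1% into the stretch of the path in which the bonds change, the electronic energy at B3LYP-D3(BJ)/def2-SVP in the gas phase stands at 23.7 kcal/mol above the complex of the two partners; H8-C2 is 1.93 Å long (bond order 0.04), C8-C7 is 2.44 Å long (0.04), C8-H8 is 1.13 Å long (0.85), C7-C2 is 1.61 Å long (0.87).

Next thing to look at is the top. The path's own maximum amounts to a 69.1 kcal/mol barrier in electronic energy above the complex of the two partners at B3LYP-D3(BJ)/def2-SVP in the gas phase. A single point on the same geometry yields a 75.4 kcal/mol barrier in electronic energy above the complex of the two partners at ωB97M-V/def2-TZVP//B3LYP-D3(BJ)/def2-SVP in the gas phase. As for the height, the blind forecast of 58.0 kcal/mol for the barrier in electronic energy above the complex of the two partners at B3LYP-D3(BJ)/def2-SVP in the gas phase came out 11.1 kcal/mol too low.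

Location of the saddle point: the blind forecast that the transition state would be central holds: judged by how far the bond changes have come, the transition state is central. The forecast that the path would run in one stage holds: along the path the bonds change in one stage. On which bond goes when, the forecast that C8-H8 would change before C8-C7 along the path stays open: the calculation does not settle it.

Last, the product end, with the same four distances to check: 98% into the stretch of the path in which the bonds change, the electronic energy at B3LYP-D3(BJ)/def2-SVP in the gas phase stands at 22.6 kcal/mol above the complex of the two partners; H8-C2 is 1.12 Å long (bond order 0.88), C8-C7 is 1.66 Å long (0.83), C8-H8 is 2.04 Å long (0.03), C7-C2 is 2.37 Å long (0.05).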